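`N#Cc1cccc([C@@H:4]2[CH:2]=[CH:5][O:8]2)c1`

The bonds to be made and broken are those among the labelled atoms C4, C2, C5 and O8 of `N#Cc1cccc([C@@H:4]2[CH:2]=[CH:5][O:8]2)c1>>N#Cc1cccc(/[CH:4]=[CH:2]\[CH:5]=[O:8])c1`. The step drawn here, read from left to right, is a four-electron ring opening of a 2H-oxete.

The reactant and the product are isomers. The reactant is built on a four-membered ring of three carbons and one oxygen: C4 is joined to C2 and to O8, C2 is double-bonded to C5, and C5 is joined to O8. C4 is the one saturated carbon of this ring; it bears a hydrogen and a benzene ring, and it is the one stereocentre of the molecule. That benzene ring carries a cyano group meta to the position that holds C4. C2 and C5 each bear one hydrogen, and O8 bears nothing beyond its two ring bonds.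

All four ring bonds take part in the change. O8-C4 breaks: this is the one connection lost, and no pair of atoms that stands unbonded in the reactant becomes bonded. The other three ring bonds keep their atoms and change their bond order: O8-C5 rises to a double bond, C2-C4 rises to a double bond, and C5-C2 drops to a single bond. No hydrogen moves, and the benzene ring and the cyano group keep all their bonds.

New in the product are an open chain, an aldehyde group at C5, which keeps its hydrogen, and a carbon-carbon double bond C2-C4 on which the benzene ring at C4 and the aldehyde carbon C5 on C2 stand cis as drawn. The stereocentre at C4 is gone.

The geometries come from B3LYP-D3(BJ)/def2-SVP; the barriers, electronic energies in the gas phase, count from the reactant at its lowest located minimum. This step's barrier reads 24.9 kcal/mol at B3LYP-D3(BJ)/def2-SVP and 29.9 kcal/mol at ωB97M-V/def2-TZVP, a move by +5.0 kcal/mol. Over 206 steps of the class, computed alike, that change has a median of +3.3 kcal/mol; its middle eight tenths run from +2.5 kcal/mol to +4.7 kcal/mol: this step lies over the upper end of that span. A next step of this class computed alike: its barrier at B3LYP-D3(BJ)/def2-SVP plus the class's median, give or take 1.4 kcal/mol, is what to expect at ωB97M-V/def2-TZVP: it held in eight of ten or more of these steps. For this step the sum did not come within the allowance: 28.2 kcal/mol, 1.7 kcal/mol from its barrier at ωB97M-V/def2-TZVP.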